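The ethyl member: `CC[C:8](=[CH2:1])[CH:3]=[O:7].C1C[CH:5]=[CH:6]O1>>CC[C:8]1=[CH:3][O:7][C@@H:6]2OCC[C@@H:5]2[CH2:1]1`

The chloro member: `Cl[C:8](=[CH2:1])[CH:3]=[O:7].C1C[CH:5]=[CH:6]O1>>Cl[C:8]1=[CH:3][O:7][C@H:6]2OCC[C@H:5]2[CH2:1]1`

Taken from left to right as drawn, the one reaction is a hetero-Diels-Alder reaction of a heterodiene with an alkene and so is the other.

Same in the ethyl member and the chloro member: the left-hand partner with the five-membered ring, four carbons and one oxygen, with a double bond between C5 and C6, and C6 is the carbon joined to the ring oxygen. The other left-hand molecule is an open-chain aldehyde in each: C3 is the aldehyde carbon, double-bonded to O7 and joined to C8, and C8 is double-bonded to the methylene end C1. On the right of each stands one molecule with two fused rings: the five-membered ring, plus a six-membered ring running C1, C8, C3, O7, C6, C5, and the two rings share C5-C6. New on the right are C1-C5 and O7-C6. Gone are the three double bonds of the left: C1-C8, C3-O7 and C5-C6 each drops to a single bond. C8-C3 rises to a double bond. The one group that changes sits on C8: an ethyl group in the ethyl member, a chlorine atom in the chloro member. On the left it stands directly on an atom whose bonds change, C8, next to C1 and C3. On the right it stands on that same atom, now a ring carbon of the C8-C3 double bond, next to C1, which carries the new C1-C5 bond.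

For both members the reaction energy is taken between the separate, relaxed molecules of the two sides, right-hand side less left-hand side; a difference of 1.0 kcal/mol or less is too close to call; above that, the lower reaction energy is the more negative or less positive one; reactants and products keep their gas-phase structures, and the solvent model is applied to these in a single-point calculation; the four reaction energies are electronic energies, computed at B3LYP-D3(BJ)/def2-SVP. For the reaction energy in the gas phase the calculation returns -33.2 kcal/mol for the ethyl member and -36.3 kcal/mol for the chloro member: the chloro member is lower in reaction energy by 3.1 kcal/mol. Taken in a conductor-like polarizable continuum model of acetonitrile, the reaction energy is -31.2 kcal/mol in the ethyl member's case and -35.4 kcal/mol in the chloro member's; the chloro member's reaction energy is the lower of the two, by 4.2 kcal/mol. The difference, the chloro member's reaction energy less the ethyl member's, is what a formal exchange would cost or give: the chloro member's reaction forwards together with the ethyl member's backwards. From the gas phase to the conductor-like model of acetonitrile, +2.0 kcal/mol is the shift of the ethyl member's reaction energy and +0.9 kcal/mol that of the chloro member's; the difference reads -3.1 kcal/mol in the gas phase and -4.2 kcal/mol in the conductor-like model of acetonitrile and so changes by 1.1 kcal/mol. From 141 reactions of this class 112 pairs were formed and counted: signs aside, the median is 2.4 kcal/mol for a reaction energy's shift and 0.6 kcal/mol for a difference's change, and 1.3 kcal/mol bounds the change in eight pairs out of ten; a lower member is named in the gas phase in 76 pairs; in the conductor-like model of acetonitrile that member stays lower in 73, gives way in none, and the call is too close in 3; this pair was itself counted. For a pair of the class that was not counted, take the difference in the conductor-like model of acetonitrile to be its value in the gas phase: within 1.3 kcal/mol of that value eight times out of ten; in 73 of the 76 ranked pairs the lower member stays the same; single reaction energies are shifted at least twice as much, 2.4 kcal/mol against 0.6 kcal/mol in the median; the 1.3 kcal/mol reflects how the differences scatter, not how accurate the continuum model is. This pair: a change of 1.1 kcal/mol in the difference, within the 1.3 kcal/mol that covers eight pairs in ten; in the gas phase as in the conductor-like model of acetonitrile, the lower reaction energy belongs to the chloro member.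

How often such an estimate holds was counted on some computed cases of the class; for further cases it may hold less often.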